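The 3-cyanophenyl member: `N#Cc1cccc([C@@:2]23[CH:10]=[CH:9][C@@H:3]([CH:11]=[CH:5]2)[CH2:4][CH2:8]3)c1>>N#Cc1cccc(-[c:2]2[cH:10][cH:9][cH:3][cH:11][cH:5]2)c1.[CH2:4]=[CH2:8]`. The dimethoxymethyl member: `COC(OC)[C@:2]12[CH:10]=[CH:9][C@H:3]([CH:11]=[CH:5]1)[CH2:4][CH2:8]2>>COC(OC)[c:2]1[cH:10][cH:9][cH:3][cH:11][cH:5]1.[CH2:4]=[CH2:8]`. As drawn, from left to right, either reaction is a retro-Diels-Alder loss of an alkene from a bicyclooctadiene to an arene.

Both reactants share one carbon skeleton: a six-membered ring of C2, C10, C9, C3, C11 and C5, with double bonds at C10-C9 and C11-C5, spanned between C2 and C3 by the two-carbon bridge of C8 and C4. C2 and C3 are the bridgehead atoms, and C3 carries a hydrogen. In both reactions the same two bonds break, C2-C8 and C3-C4, and no new bond forms between atoms that were apart. C4-C8 rises to a double bond, and this pair of atoms leaves as ethene, the product common to both reactions. The six-membered ring remains and becomes a benzene ring: C2-C10, C2-C5, C9-C3 and C3-C11 gain double-bond character, while C10-C9 and C11-C5 change from drawn double bonds to ring bonds of the arene. The one group that differs sits directly on C2, an atom of the breaking bond C2-C8. In the 3-cyanophenyl member it is a benzene ring attached to C2 through one ring carbon, with a cyano group meta to that attachment. In the dimethoxymethyl member it is a single carbon attached to C2 and bearing a hydrogen and two methoxy groups. Each group passes unchanged into the arene product, a benzene ring that carries it on C2.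

All barriers here are electronic energies in the gas phase; gaps of 1.0 kcal/mol or less are left uncalled; a barrier means, for both members, the height above the reactant at its lowest located minimum; one set of geometries, from B3LYP-D3(BJ)/def2-SVP, serves both levels. For the 3-cyanophenyl member the barrier at B3LYP-D3(BJ)/def2-SVP is 26.7 kcal/mol, for the dimethoxymethyl member it is 28.1 kcal/mol, a gap of 1.4 kcal/mol with the 3-cyanophenyl member as the lower. At ωB97M-V/def2-TZVP one finds a barrier of 34.1 kcal/mol for the 3-cyanophenyl member and of 34.8 kcal/mol for the dimethoxymethyl member, a gap of 0.7 kcal/mol: too close to call. Between B3LYP-D3(BJ)/def2-SVP and ωB97M-V/def2-TZVP the two barriers move by +7.4 kcal/mol (the 3-cyanophenyl member) and +6.7 kcal/mol (the dimethoxymethyl member); with its sign, as the dimethoxymethyl member's barrier less the 3-cyanophenyl member's, the gap reads +1.4 kcal/mol and then +0.7 kcal/mol: a move of 0.7 kcal/mol. With 86 pairs of 83 reactions of this class counted, the sizes of the moves have these medians: 6.7 kcal/mol for a barrier, 0.3 kcal/mol for a gap; for eight of ten gaps the move is 0.9 kcal/mol or less; 35 of the pairs have a gap that is called at B3LYP-D3(BJ)/def2-SVP: at ωB97M-V/def2-TZVP the order is kept in 34 of these, turned round in none and too close to call in 1; this pair is one of those counted. For a further pair of this class, take the gap at B3LYP-D3(BJ)/def2-SVP as the estimate of the gap at ωB97M-V/def2-TZVP, usually to within 0.9 kcal/mol; a barrier by itself moves by 6.7 kcal/mol in the median, at least twice as far as a gap (0.3 kcal/mol); how true either level is lies outside these numbers. This pair's own move of the gap, 0.7 kcal/mol, lies within the 0.9 kcal/mol of eight in ten; the pair's order, called at B3LYP-D3(BJ)/def2-SVP, comes too close to call at ωB97M-V/def2-TZVP.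

How often such an estimate holds was counted on some computed cases of the class; for further cases it may hold less often.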